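`NC(O)[CH2:8][O:1][C-:5]=[NH2+:3]`

Picture the first thought of a forecaster who sees only the two drawn structures: the forecaster thought of C5, the carbon with the lone pair, as a centre that would push itself into a neighbouring bond to hydrogen. Let me take you through that reasoning, and then through the calculation.

Begin with what you can read off the drawing yourself. The reactant is `NC(O)[CH2:8][O:1][C-:5]=[NH2+:3]`. C5 sits between O1 and N3, and O1 carries C8, which holds H8. The product is `NC(O)[CH:8]1[CH:5]([NH2:3])[O:1]1`, where C8, C5 and O1 make a three-membered ring. What has to happen? C8-H8 breaks. C5-H8 forms. C8-C5 forms, and that closes the ring.

How costly did this look? The forecaster reasoned that O1 and N3 would both feed electron density into the empty orbital on C5. It reasoned that a centre so well supplied would have little pull on H8. The forecaster argued that the small ring should add its own cost while C8-C5 is still closing. From both points it expected a high barrier.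

Where along the way should the saddle point lie? The forecaster expected a late one, because it thought that the comfort of C5 would have to be disrupted and the ring nearly closed before the system commits. In such a geometry it pictured C8-H8 as clearly stretched, and it expected C5-H8 to be fairly short already.

Now to the calculation, geometry first. You start from a C8-H8 distance of 1.10 Å at the reactant end of the path. At the top of the path the optimised structure has a C8-H8 distance of 1.49 Å at the transition state. For this breaking bond, the forecast of 1.40 Å for C8-H8 came out 0.09 Å too short, which counts as a hit. What about the hydrogen's new partner? The same structure shows a C5-H8 distance of 1.28 Å, and the bond ends as a C5-H8 distance of 1.10 Å at the product end of the path. The blind forecast of 1.30 Å for C5-H8 at the transition state came out 0.02 Å too long, which counts as a hit. The ring-closing contact is the third one to look at: the saddle point has a C8-C5 distance of 1.94 Å, against a C8-C5 distance of 1.48 Å at the product end of the path.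

Lengths tell you where the atoms are; how far have the bonds themselves changed? A word on terms before that: by bond order is meant the Wiberg bond order in the IAO basis, by charge the IAO charge, at B3LYP-D3(BJ)/def2-SVP. With that settled, C8-H8 has covered 66% of the way to its product bond order at the transition state, and C5-H8 has covered 62% of the way to its product bond order. For the carbon-carbon contact, C8-C5 has covered 48% of the way to its product bond order. You can also keep in mind that C8-H8 is further along than C8-C5 at the transition state. One figure covers the three: on average the three forming and breaking bonds stand at 59% of their change in bond order at the transition state. On the place of the saddle point along the path: the blind forecast that the transition state would be late does not hold: the transition state is central.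

You may ask whether the atoms in the small ring of the saddle point take on charge. The analysis finds C5 with a charge of -0.05 e at the reactant end of the path and C5 with a charge of 0.06 e at the transition state. The migrating hydrogen is H8 with a charge of 0.14 e at the reactant end of the path and H8 with a charge of 0.14 e at the transition state.

That leaves the energies, and they need a convention: energies are given in electronic energy at ωB97M-V/def2-TZVP//B3LYP-D3(BJ)/def2-SVP in the gas phase, unless something else is named, and a barrier is counted from the minimum at the reactant end of the path. What does the ring closure return? Between its two ends the step has a -12.4 kcal/mol reaction energy in electronic energy between the minima at the two ends of the path at ωB97M-V/def2-TZVP//B3LYP-D3(BJ)/def2-SVP in the gas phase. And how high is the climb? The geometry level itself yields a barrier of 47.6 kcal/mol in electronic energy above the minimum at the reactant end of the path at B3LYP-D3(BJ)/def2-SVP in the gas phase. A second functional on the same structures brings a barrier of 51.5 kcal/mol in electronic energy above the minimum at the reactant end of the path at M06-2X/def2-TZVP//B3LYP-D3(BJ)/def2-SVP in the gas phase. A third functional, again on these structures, comes to a barrier of 52.3 kcal/mol in electronic energy above the minimum at the reactant end of the path at ωB97M-V/def2-TZVP//B3LYP-D3(BJ)/def2-SVP in the gas phase. As for the height, the blind forecast of 40.0 kcal/mol for the barrier in electronic energy above the minimum at the reactant end of the path at ωB97M-V/def2-TZVP//B3LYP-D3(BJ)/def2-SVP in the gas phase came out 12.3 kcal/mol too low.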